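Put yourself in the forecaster's chair. You are handed the structures, the bonds that change, the level and the medium, and you are handed no number from the calculation. Here is the step as drawn: `F[C:7]1=[C:2](Cl)[CH2:6][N:1]=[N:8][CH2:9]1>>F[C:7]([C:2](Cl)=[CH2:6])=[CH2:9].[N:1]#[N:8]`. The step drawn here, read from left to right, is a retro-Diels-Alder loss of dinitrogen from a 3,6-dihydropyridazine to a diene.

Count the ring with me: C7, C2, C6, N1, N8 and C9, six atoms. Fluorine sits on C7 and chlorine on C2, and these two carbons share the ring's carbon-carbon double bond. C6 and C9 are the two methylene carbons, and each is bonded to one nitrogen of the azo unit. Which bonds must change on the way to the right-hand side? C6-N1 and C9-N8 break, C6-C2 and C7-C9 rise to double bonds, C2-C7 drops to a single bond, and N8-N1 rises to a triple bond.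

What does somebody make of this with only the drawing to go on? The forecaster reasoned that the electrons would run cyclically around the ring in an allowed fragmentation. The forecaster thought the two halogens would perturb the barrier by a small amount. The forecaster concluded that the allowed electron flow alone would set the height of the barrier. The forecaster reasoned that dinitrogen and a conjugated diene would make the step strongly downhill. Such a step should have an early transition state resembling the reactant. The forecaster expected both carbon-nitrogen bonds to be stretched only moderately beyond a normal single bond there.

Now put the pencil down and open the calculation. The level is ωB97M-V/def2-TZVP//B3LYP-D3(BJ)/def2-SVP in the gas phase and the energies are given in electronic energy, unless something else is named; a barrier is counted from the reactant at its lowest located minimum. Look at the two ends of the step, and the calculation has a reaction energy in electronic energy between the separate, relaxed molecules of the two sides at ωB97M-V/def2-TZVP//B3LYP-D3(BJ)/def2-SVP in the gas phase that comes to -40.6 kcal/mol. How high is the climb between them? The barrier in electronic energy above the reactant at its lowest located minimum in the gas phase, always with the saddle point and the minima on both sides as optimised at B3LYP-D3(BJ)/def2-SVP, comes to 10.1 kcal/mol at B3LYP-D3(BJ)/def2-SVP, 9.4 kcal/mol at B3LYP/6-31G(d), 13.5 kcal/mol at ωB97X-D/6-311+G(d,p), 15.8 kcal/mol at ωB97X-D/def2-SVP and 12.7 kcal/mol at ωB97M-V/def2-TZVP. The blind forecast of 27.0 kcal/mol for the barrier in electronic energy above the reactant at its lowest located minimum at ωB97M-V/def2-TZVP//B3LYP-D3(BJ)/def2-SVP in the gas phase was 14.3 kcal/mol too high.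

Next, the geometry of the two bonds that break. The optimised structures have C6-N1 measuring 1.49 Å at the reactant end of the path, and next comes C6-N1 measuring 1.79 Å at the transition state. The forecast of 2.17 Å for C6-N1 was 0.38 Å too long. On the fluorine side of the ring you find C9-N8 measuring 1.49 Å at the reactant end of the path, and next comes C9-N8 measuring 1.87 Å at the transition state. The forecast of 2.14 Å for C9-N8 was 0.27 Å too long. C6-N1 at the transition state, 1.79 Å, is shorter than C9-N8, 1.87 Å.

Lengths are one measure, and bond orders are another. By bond order is meant the Wiberg bond order in the IAO basis, by charge the IAO charge, at B3LYP-D3(BJ)/def2-SVP. What do the two breaking bonds look like on that measure? The calculation has a bond order of 0.62 for C6-N1 at the transition state, beside a bond order of 0.57 for C9-N8. Around the ring you can read a bond order of 1.25 for C6-C2, a bond order of 1.27 for C7-C9 and a bond order of 1.47 for C2-C7. Between the two nitrogens stands a bond order of 2.35 for N8-N1.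

And the charges on the nitrogens? The computed structures carry -0.09 e on N1 at the reactant end of the path, and next -0.06 e on N1 at the transition state. The other nitrogen has -0.09 e on N8 at the reactant end of the path, and next -0.06 e on N8 at the transition state.

How far along is the whole change at the saddle point? C6-N1 stands at 37% of its change in bond order, and C9-N8 stands at 41% of its change in bond order. At the transition state, C9-N8 and C6-N1 are about equally far along. The step comes with a synchronicity of 0.94 at the transition state. Along the path the bonds change in one stage. The two breaking bonds have made 39% of their change in bond order on average at the transition state. The blind forecast that the transition state would be early holds: the saddle point is early.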